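Which groups sit on or next to the reacting atoms of this pair? The reaction as drawn is `C=CC[N+:7](=[CH2:4])[O-:5].CC[C:9]#[CH:3]>>C=CC[N:7]1[CH2:4][CH:3]=[C:9](CC)[O:5]1`. In the nitrone, N7 carries an allyl group through that group's methylene carbon, a double bond to C4 and a single bond to O5. C4 is a methylene end with two hydrogens and no other substituent. O5 is bonded to N7 alone. In the alkyne, C3 is the terminal carbon, with one hydrogen, and C9 is the inner carbon, with an ethyl group. So the two ends of the triple bond differ: a hydrogen on one, an alkyl chain on the other.

What formal charges are drawn? N7 carries a positive charge and O5 a negative one. The alkyne is neutral, and the product is drawn with no charges at all.

As drawn, from left to right, this step is a 1,3-dipolar cycloaddition of a nitrone to an alkyne.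

Which atoms join, and what happens to the bonds already there? C4-C3 forms, a new bond between the methylene end of the nitrone and the terminal carbon of the alkyne. O5-C9 forms, a new bond between the oxygen and the carbon that bears the ethyl group. Both new bonds belong to the same step. C4-N7 drops to a single bond. C3-C9 drops to a double bond. N7-O5 is drawn single on both sides.

What does the product look like? It holds a ring of five atoms, running N7, C4, C3, C9, O5 and closing through the bond from O5 back to N7. The one double bond in that ring joins C3 and C9. The substituents stay where they were drawn: the allyl group on N7, the ethyl group on C9, the hydrogen on C3, the two hydrogens on C4. The double bond of the allyl group stands outside the ring and is drawn unchanged.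

What do the reacting atoms make at the saddle point? There C4, C3, C9, O5 and N7 form a ring of five atoms.

How far have the two forming bonds come at that point, and where does this step stand among its like?

A bond's progress is the share made of its change in Wiberg bond order from end to end of the path; the energies, electronic, in the gas phase, at B3LYP-D3(BJ)/def2-SVP, count from the complex of the two partners. This step's barrier is 14.3 kcal/mol and its reaction energy -45.1 kcal/mol. At the saddle point C4-C3 measures 2.19 Å (bond order 0.34) and O5-C9 measures 2.19 Å (bond order 0.27).

On the mean the two forming bonds have come 30% of their way at the saddle point; the 223 steps of its class computed alike show a median of 31%, eight of ten between 28% and 33%: this step lies inside that span. Of these steps the half with a reaction energy of -43.3 kcal/mol or under has its saddle points at a median of 29%, the other half at 32%: in this class the bonds have come less far at the saddle points of the more downhill steps; this step is of the more downhill half. Three classes computed alike, in the order of their median reaction energies, each with that median and with the median of how far the bonds have come at its saddle points: this step's class, 223 steps: -43.3 kcal/mol, 31%; a six-electron ring closure of a dienylketene to a cyclohexa-2,4-dienone, 94 steps: -28.2 kcal/mol, 28%; an ester pyrolysis (syn elimination of an acid from a carboxylic or carbonic ester), 54 steps: +9.6 kcal/mol, 53%. A next step of this step's class has 3 points to allow for around the class's median: eight of ten or more of its steps keep within that; less far the more downhill that next step is.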